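`COC(OC)[S@@:4](=[O:1])[S:2][CH3:6]>>COC(OC)[S:4][OH:1].[S:2]=[CH2:6]`

`Brc1ccc([S@:4]([S:2][CH3:6])=[O:1])cc1>>[CH2:6]=[S:2].Brc1ccc([S:4][OH:1])cc1`

Read from left to right, both reactions drawn here are of one class: each is a syn elimination of a thiosulfinate over five centres, giving a thiocarbonyl compound and a sulfenic acid.

Same in both, and worth fixing in my head: the reactant is a methyl thiosulfinate. C6 is the methyl carbon on S2, S2 is bonded to S4, and S4 carries O1, drawn as a double bond. H6 is one of the three hydrogens on C6. These five named atoms are the reacting atoms in the dimethoxymethyl member and in the 4-bromophenyl member alike. Bond changes, once for both: H6-O1 forms, H6-C6 breaks, S2-S4 breaks, S4-O1 drops to a single bond, and C6-S2 rises to a double bond. The one changed thing is the group on S4. In the dimethoxymethyl member, S4 is bonded to a carbon carrying two methoxy groups and one hydrogen. In the 4-bromophenyl member, S4 is bonded to a carbon of a benzene ring, with bromine on the ring carbon opposite. Either way, the group sits directly on S4, an atom that loses a bond, and none of the group's own atoms carries a label. Products: C6 and S2 leave as thioformaldehyde, the same small molecule in both. The other product is a sulfenic acid, with the group still on S4, S4 bonded to O1, and O1 bonded to the former H6.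

Every barrier below is an electronic energy in the gas phase; gaps of 1.0 kcal/mol or less are left uncalled; both levels are asked on one set of geometries, optimised at B3LYP-D3(BJ)/def2-SVP; both members' barriers are counted from the reactant at its lowest located minimum.

The barriers at B3LYP/def2-SVP are 17.2 kcal/mol for the dimethoxymethyl member and 17.3 kcal/mol for the 4-bromophenyl member, a gap of 0.1 kcal/mol: too close to call.

At B3LYP-D3(BJ)/def2-SVP the barrier is 17.1 kcal/mol for the dimethoxymethyl member and 18.3 kcal/mol for the 4-bromophenyl member; between the two lies a gap of 1.2 kcal/mol, the dimethoxymethyl member being the lower.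

The change from B3LYP/def2-SVP to B3LYP-D3(BJ)/def2-SVP moves the dimethoxymethyl member's barrier by -0.1 kcal/mol and the 4-bromophenyl member's by +1.0 kcal/mol; taken as the 4-bromophenyl member's barrier less the dimethoxymethyl member's, the gap is +0.1 kcal/mol at B3LYP/def2-SVP and +1.2 kcal/mol at B3LYP-D3(BJ)/def2-SVP, a move of 1.1 kcal/mol.

Taking the counted pairs of the class together, 64 pairs of 51 reactions, the sizes of the moves have these medians: 0.9 kcal/mol for a barrier, 0.6 kcal/mol for a gap; for eight of ten gaps the move is 1.0 kcal/mol or less; among the 27 pairs with a called gap at B3LYP/def2-SVP the order is the same at B3LYP-D3(BJ)/def2-SVP for 23, the other way round for none and too close to call for 4; this pair is among those counted.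

Should a further pair of this class come up, the gap at B3LYP-D3(BJ)/def2-SVP is usually found within 1.0 kcal/mol of the gap at B3LYP/def2-SVP; a barrier by itself moves by 0.9 kcal/mol in the median, more than a gap (0.6 kcal/mol) but less than twice as far; the 1.0 kcal/mol comes from the spread of the gaps' moves and holds nothing of the error of either level.

With 1.1 kcal/mol, the move of this pair's gap lies beyond the 1.0 kcal/mol that eight of ten keep; too close to call at B3LYP/def2-SVP, the pair's order is called at B3LYP-D3(BJ)/def2-SVP: the dimethoxymethyl member has the lower barrier.

How often such an estimate holds was counted on some computed cases of the class; for further cases it may hold less often.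

The def2-SVP basis is too small for the bonds of oxidised sulfur. Outside that comparison, on the same geometries, the more reliable ωB97M-V/def2-TZVP gives barriers of 28.3 kcal/mol for the dimethoxymethyl member and 29.9 kcal/mol for the 4-bromophenyl member.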